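`[F:1][C:9][F:6].c1ccc(O[C:5]#[C:2]c2ccccc2)cc1`

How high is the barrier of this step, if one saddle point can be quoted as several different numbers?

Let us begin with the drawing, because everything else hangs on it. One partner is a single carbon, C9, which carries two fluorines, F1 and F6, and nothing else. The other partner has a triple bond between C5 and C2. C5 carries an oxygen with a phenyl ring on it, a phenoxy group, and C2 carries a phenyl ring directly. The reaction as drawn is `[F:1][C:9][F:6].c1ccc(O[C:5]#[C:2]c2ccccc2)cc1>>c1ccc(O[C:5]2=[C:2](c3ccccc3)[C@@:9]2([F:1])[F:6])cc1`. Reading across the arrow, C9-C5 forms and C9-C2 forms, and C5-C2 is drawn triple on the left and double on the right. The product holds a three-membered ring, with both fluorines on one of its corners. As drawn, from left to right, this step is an addition of a singlet carbene to an alkyne (a cyclopropene forms).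

Now your question can be split into parts. How high is the saddle point in the bare electronic energy? Where does it stand in each further kind of energy? And from which starting point is the count made?

Energies are given in electronic energy at ωB97M-V/def2-TZVP//B3LYP-D3(BJ)/def2-SVP in the gas phase, unless something else is named, and a barrier is counted from the separated molecules. On that convention the saddle point of this step carries a 2.6 kcal/mol barrier in electronic energy above the separated molecules at ωB97M-V/def2-TZVP//B3LYP-D3(BJ)/def2-SVP in the gas phase. Keep that as the reference, and walk from one kind of energy to the next. Zero-point energy is the first stop, with a 3.4 kcal/mol barrier in electronic energy with zero-point energy above the separated molecules at ωB97M-V/def2-TZVP//B3LYP-D3(BJ)/def2-SVP in the gas phase. Enthalpy is the second, with a 3.0 kcal/mol barrier in enthalpy above the separated molecules at ωB97M-V/def2-TZVP//B3LYP-D3(BJ)/def2-SVP in the gas phase. Free energy is the third stop, where the calculation places a 15.4 kcal/mol barrier in free energy (harmonic, 1 atm) above the separated molecules at ωB97M-V/def2-TZVP//B3LYP-D3(BJ)/def2-SVP in the gas phase. As for the size of that move, going from electronic energy to free energy (harmonic, 1 atm) at B3LYP-D3(BJ)/def2-SVP in the gas phase raises the barrier, counted from the separated molecules, by 12.8 kcal/mol. Another treatment of the low modes brings a 15.9 kcal/mol barrier in free energy (low modes after Grimme, 1 atm) above the separated molecules at ωB97M-V/def2-TZVP//B3LYP-D3(BJ)/def2-SVP in the gas phase.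

One choice remains inside the free energy. A standard state is the reference concentration at which each dissolved species enters a free energy. On that footing the harmonic treatment comes to a 13.5 kcal/mol barrier in free energy (harmonic, 1 M) above the separated molecules at ωB97M-V/def2-TZVP//B3LYP-D3(BJ)/def2-SVP in the gas phase. The other treatment of the low modes comes to a 14.0 kcal/mol barrier in free energy (low modes after Grimme, 1 M) above the separated molecules at ωB97M-V/def2-TZVP//B3LYP-D3(BJ)/def2-SVP in the gas phase.

Every count so far began at the separated molecules. The two partners also form a complex, and that minimum is a second starting point. Counted from there, the saddle point stands at a 6.2 kcal/mol barrier in electronic energy above the complex of the two partners at ωB97M-V/def2-TZVP//B3LYP-D3(BJ)/def2-SVP in the gas phase. The free energy from the same zero comes out as an 8.7 kcal/mol barrier in free energy (harmonic, 1 atm) above the complex of the two partners at ωB97M-V/def2-TZVP//B3LYP-D3(BJ)/def2-SVP in the gas phase.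

How far apart do the two zeros lie? Counted from the complex of the two partners the barrier in electronic energy at B3LYP-D3(BJ)/def2-SVP in the gas phase is 5.6 kcal/mol higher than counted from the separated molecules. One caution: in a basis of this size each partner borrows the other's basis functions once the two are close, which lowers the complex and the transition state by a few kcal/mol against the separated molecules (basis-set superposition).

Where does the step lead? The path shows a -58.9 kcal/mol reaction energy in electronic energy between the minima at the two ends of the path at B3LYP-D3(BJ)/def2-SVP in the gas phase. The step has a -55.3 kcal/mol reaction energy in electronic energy between the minima at the two ends of the path at ωB97M-V/def2-TZVP//B3LYP-D3(BJ)/def2-SVP in the gas phase.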